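How near can somebody get to this barrier and this transition state from the drawn structures alone?

Let us begin with what the forecaster could see, and what it could not. It had the structures, the bonds that change, the level, the medium and the question, and it saw no number of the calculation. The reaction it looked at is this: `F[C:5]([CH:3]=[CH2:6])=[CH2:1].Brc1ccc(C[CH:4]=[O:8])cc1>>F[C:5]1=[CH:3][CH2:6][C@@H:4](Cc2ccc(Br)cc2)[O:8][CH2:1]1`. As drawn, from left to right, this step is a hetero-Diels-Alder reaction of a diene with a heterodienophile. Partner A is `[CH2:6]=[CH:3][C:5](=[CH2:1])F`, which bears C1, C3, C5 and C6, and partner B is `[O:8]=[CH:4]Cc1ccc(Br)cc1`, which bears C4 and O8.

Read the labels off the drawing before anything else, because everything here hangs on them. C1 and C6 are the two methylene ends of partner A. Fluorine sits on C5, which is bonded to C1 and C3, and C3 is bonded to C6. In partner B, C4 is the aldehyde carbon and O8 its oxygen, and C4 also bears a methylene group linked to a benzene ring with bromine on it. The new bonds are C6-C4 and C1-O8, and they close a ring of six atoms: O8, C1, C5, C3, C6 and C4. In the drawn product, C3-C5 rises to a double bond, while C6-C3, C5-C1 and C4-O8 each drop to a single bond.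

Now follow the forecaster's thinking. The forecaster reasoned that the fluorine would activate partner A only modestly. It judged C4 to be a moderate electrophile with no acid to help it. It expected such a pair to react sluggishly. It also expected the loss of translational and rotational freedom to add a penalty to the free energy. On the geometry, the forecaster reasoned that pairing C1 with oxygen would mute the polarization. It expected a fairly synchronous transition state, with C6-C4 slightly shorter than C1-O8. It argued that both forming bonds would still be long at the saddle point, and it concluded that the transition state would lie in the central region.

With that much reasoned from the drawing, the calculation can speak. The setting, unless another is named: free energy (low modes after Grimme, 1 atm), ωB97M-V/def2-TZVP//B3LYP-D3(BJ)/def2-SVP, the gas phase, with a barrier measured from the separated molecules. The path has a single stage. The whole step comes with a reaction energy of -7.3 kcal/mol between the separate, relaxed molecules of the two sides, in free energy (low modes after Grimme, 1 atm) at ωB97M-V/def2-TZVP//B3LYP-D3(BJ)/def2-SVP in the gas phase.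

Next, the climb itself, taken one kind of energy at a time. The calculation finds a 19.7 kcal/mol barrier above the separated molecules, in electronic energy at B3LYP-D3(BJ)/def2-SVP in the gas phase. On the question of the medium, going from the gas phase to the SMD (solvation model based on density) continuum model of acetonitrile at B3LYP-D3(BJ)/def2-SVP, in electronic energy, raises the barrier, counted from the separated molecules, by 1.2 kcal/mol. Going from the gas phase to the SMD (solvation model based on density) continuum model of toluene at B3LYP-D3(BJ)/def2-SVP, in electronic energy, raises the barrier, counted from the separated molecules, by 1.1 kcal/mol.

Now turn to free energy, the quantity the forecaster was asked about. Level after level on the same structures (the saddle point and the minima on both sides, from B3LYP-D3(BJ)/def2-SVP), the barrier in free energy (low modes after Grimme, 1 atm) above the separated molecules in the gas phase reads 36.7 kcal/mol at B3LYP-D3(BJ)/def2-SVP, 47.5 kcal/mol at B3LYP/6-31G(d), 36.0 kcal/mol at B3LYP-D3(BJ)/6-31G(d), 40.0 kcal/mol at M06-2X/6-31G(d) and 44.3 kcal/mol at ωB97M-V/def2-TZVP. The blind forecast of 32.0 kcal/mol for the barrier in free energy (low modes after Grimme, 1 atm) above the separated molecules at ωB97M-V/def2-TZVP//B3LYP-D3(BJ)/def2-SVP in the gas phase came out 12.3 kcal/mol too low.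

The next question is what the saddle point costs each partner. The electronic distortion energy of partner B at B3LYP-D3(BJ)/def2-SVP in the gas phase, 16.5 kcal/mol, is smaller than that of partner A, 28.0 kcal/mol. Set against those costs stands an electronic interaction energy of -24.7 kcal/mol between the two distorted partners at the transition state at B3LYP-D3(BJ)/def2-SVP in the gas phase.

Then come the two new bonds, one at a time. The finished ring carries C6-C4 at 1.55 Å at the product end of the path, and the saddle point carries C6-C4 at 2.01 Å at the transition state. The forecast of 2.12 Å for C6-C4 came out 0.11 Å too long, which counts as a hit. For the carbon-oxygen bond, the finished ring carries C1-O8 at 1.42 Å at the product end of the path, and the saddle point carries C1-O8 at 2.06 Å at the transition state. The forecast of 2.15 Å for C1-O8 came out 0.09 Å too long, which counts as a hit.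

Lengths alone leave the electrons out, so we need one more scale. Here, by bond order is meant the Wiberg bond order in the IAO basis, by charge the IAO charge, at B3LYP-D3(BJ)/def2-SVP. Around the carbon chain of partner A, the saddle point has C3-C5 with a bond order of 1.38 at the transition state, C6-C3 with a bond order of 1.40 and C5-C1 with a bond order of 1.44. The carbonyl group of partner B has C4-O8 with a bond order of 1.43.

Charge moves between the partners as well. Partner A has given up 0.21 e of charge at the transition state, and partner B has taken up 0.21 e of charge at the transition state. Atom by atom, the picture starts from a charge of -0.35 e on C1 at the reactant end of the path and arrives at a charge of -0.17 e on C1 at the transition state. The oxygen starts from a charge of -0.38 e on O8 at the reactant end of the path and arrives at a charge of -0.45 e on O8 at the transition state.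

That leaves the forming bonds on this scale. The bond order of C6-C4 at the transition state, 0.49, is larger than that of C1-O8, 0.35. C6-C4 has covered 50% of the way to its product bond order at the transition state, and C1-O8 has covered 36% of the way to its product bond order. The two forming bonds have made 43% of their change in bond order on average. The blind forecast that the transition state would be central holds: this is a central transition state.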